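Which bonds have to be made, and which have to change, in `COC(=O)[CH:1]=[N+:7]=[N-:9].C[C:2]#[CH:4]>>COC(=O)[C@H:1]1[N:7]=[N:9][C:2](C)=[CH:4]1`? C1-C4 and N9-C2 are the two new bonds. C1, which carries the ester group, joins C4, the end of the alkyne that carries hydrogen. N9, the terminal nitrogen, joins C2, which carries the methyl group. No bond breaks as drawn. C1-N7 drops to a single bond, and C4-C2, a triple bond in the alkyne, stands as a double bond in the product. That product holds a ring of five atoms: C1, N7, N9, C2 and C4.

The step drawn here, read from left to right, is a 1,3-dipolar cycloaddition of a diazo compound to an alkyne.

What do the reacting atoms look like at the saddle point? The saddle point and the minima on both sides were optimised at B3LYP-D3(BJ)/def2-SVP in the gas phase. At the saddle point the reacting atoms form a ring of five atoms, and the non-reacting carbonyl group on C1 is s-trans.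

How high is the barrier at the level of these geometries, and how much energy separates the two sides of the step? For the energies of this step, the level is B3LYP-D3(BJ)/def2-SVP in the gas phase, the energies are given in electronic energy and a barrier is counted from the separated molecules, unless something else is named. The calculation finds a barrier that comes to 16.4 kcal/mol above the separated molecules, in electronic energy at B3LYP-D3(BJ)/def2-SVP in the gas phase. From the diazo compound and the alkyne to the ring, the step has a reaction energy of -45.2 kcal/mol between the separate, relaxed molecules of the two sides, in electronic energy at B3LYP-D3(BJ)/def2-SVP in the gas phase.

What happens to these numbers when the dispersion term is left off? A single point on these geometries yields a barrier that comes to 22.0 kcal/mol above the separated molecules, in electronic energy at B3LYP/def2-SVP//B3LYP-D3(BJ)/def2-SVP in the gas phase. For the two sides, the same single point yields a reaction energy of -39.7 kcal/mol between the separate, relaxed molecules of the two sides, in electronic energy at B3LYP/def2-SVP//B3LYP-D3(BJ)/def2-SVP in the gas phase. What does the dispersion term amount to for the barrier? At B3LYP-D3(BJ)/def2-SVP, in electronic energy, the D3(BJ) dispersion term lowers the barrier, counted from the separated molecules, by 5.6 kcal/mol.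

One level remains. M06-2X/6-311+G(d,p) differs from the geometry's own level in functional and in basis set. What does a single point at this level give for the barrier and for the two sides? For the barrier, the answer is a barrier that comes to 20.1 kcal/mol above the separated molecules, in electronic energy at M06-2X/6-311+G(d,p)//B3LYP-D3(BJ)/def2-SVP in the gas phase. For the two sides, it is a reaction energy of -45.0 kcal/mol between the separate, relaxed molecules of the two sides, in electronic energy at M06-2X/6-311+G(d,p)//B3LYP-D3(BJ)/def2-SVP in the gas phase. How large is the shift in the barrier against the geometry's own level? Going from B3LYP-D3(BJ)/def2-SVP to M06-2X/6-311+G(d,p)//B3LYP-D3(BJ)/def2-SVP, in electronic energy in the gas phase, raises the barrier, counted from the separated molecules, by 3.7 kcal/mol.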